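`CC[N:3]([SiH3:4])[C:2](C)=[O:1]>>CC/[N:3]=[C:2](\C)[O:1][SiH3:4]`

`C[C:2](=[O:1])[N:3](c1ccc(C#N)cc1)[SiH3:4]>>C/[C:2]([O:1][SiH3:4])=[N:3]\c1ccc(C#N)cc1`

Each of the two reactions drawn here, read from left to right, is a 1,3-shift of a silyl group from nitrogen to oxygen.

The single change between the two structures stands on N3: the ethyl member bears an ethyl group there, the 4-cyanophenyl member a benzene ring that carries a cyano group. Each reactant is an acetamide: C2 bears a methyl group and a double bond to O1, and N3 is bonded to C2, to the varied group and to Si4, the silicon atom of the silyl group. The drawing shows the same bond changes in both members: Si4-O1 forms and Si4-N3 breaks, N3-C2 rises to a double bond, and C2-O1 drops to a single bond. The varied group is bonded directly to N3, one of the atoms at which these bonds change. The link to N3 runs through a methylene carbon in the ethyl member and through a ring carbon in the 4-cyanophenyl member. The cyano group stands further off, on the ring carbon opposite the one bonded to N3. Each product is a silyl imidate: C2 keeps its methyl group, O1 bears the silyl group through Si4, and N3 keeps the varied group.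

For either member a barrier is the height above the reactant at its lowest located minimum; both levels use one set of geometries, optimised at B3LYP-D3(BJ)/def2-SVP; the barriers are given in electronic energy, in the gas phase; at 1.0 kcal/mol or less a gap counts as too close to call. The ethyl member's barrier stands at 13.6 kcal/mol and the 4-cyanophenyl member's at 11.6 kcal/mol at B3LYP-D3(BJ)/def2-SVP; between the two lies a gap of 2.0 kcal/mol, the 4-cyanophenyl member being the lower. For the ethyl member the barrier at ωB97M-V/def2-TZVP is 11.3 kcal/mol, for the 4-cyanophenyl member it is 10.2 kcal/mol; the 4-cyanophenyl member's is the lower by 1.1 kcal/mol. The ethyl member's barrier moves by -2.3 kcal/mol from B3LYP-D3(BJ)/def2-SVP to ωB97M-V/def2-TZVP, the 4-cyanophenyl member's by -1.4 kcal/mol: the gap (the 4-cyanophenyl member's barrier less the ethyl member's) goes from -2.0 kcal/mol to -1.1 kcal/mol and so moves by 0.9 kcal/mol. Among 244 counted pairs that 171 reactions of the class form, barriers move by 2.1 kcal/mol in the median, gaps by 0.4 kcal/mol, each taken without its sign; in eight of ten pairs the gap moves by 0.8 kcal/mol at most; taken over the 162 pairs whose gap is called at B3LYP-D3(BJ)/def2-SVP: the same order at ωB97M-V/def2-TZVP in 134, the other order in none, too close to call in 28; this pair is one of those counted. As for a further pair of this class, the gap at B3LYP-D3(BJ)/def2-SVP carries over to ωB97M-V/def2-TZVP as it is, within 0.8 kcal/mol in eight cases of ten; a barrier by itself moves by 2.1 kcal/mol in the median, at least twice as far as a gap (0.4 kcal/mol); none of these numbers says how accurate either level is. For this pair the gap's move is 0.9 kcal/mol: beyond the 0.8 kcal/mol that covers eight cases of ten; and the order stands: the lower barrier is the 4-cyanophenyl member's at B3LYP-D3(BJ)/def2-SVP and at ωB97M-V/def2-TZVP.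

How often such an estimate holds was counted on some computed cases of the class; for further cases it may hold less often.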